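How high is the climb when `N#CC[C@@H:4]1[CH:6]=[CH:2][CH2:9][S:7]1(=O)=O` gives up its sulfur dioxide, and what does the top of that climb look like?

Let us take it slowly, beginning with what the forecaster could see: the drawn structures and the list of bonds that change. The ring has five atoms: S7, C4, C6, C2 and C9. S7 carries two oxygens, C6 and C2 share the ring double bond, C9 is a methylene end, and C4 bears the cyanomethyl group. What stayed out of sight was every number of the calculation: any energy, and any distance at the saddle point.

As drawn, from left to right, this step is a cheletropic loss of sulfur dioxide from a 3-sulfolene to a diene.

The drawing settles which bonds are involved. C4-S7 and C9-S7 break. C4-C6 rises to a double bond, C2-C9 rises to a double bond as well, and C6-C2 drops to a single bond. What leaves the ring is `O=S=O`, and what remains is the open chain `C=C/C=C/CC#N`.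

The forecaster reasoned from the unsubstituted ring as its point of comparison. It expected the alkyl substitution to ease the barrier slightly. It expected the cyano group to offset part of that benefit. For the two breaking bonds, the forecaster thought the group on C4 should stabilise incipient radical or allylic character at that carbon. It reasoned that C4-S7 should be further broken than C9-S7 at the transition state, and that C4-S7 should be distinctly the longer of the two. The forecaster pictured a structure closer to a distorted ring than to separate fragments. It concluded that the transition state would be central.

Now to the calculation, and to the energies.

Energies are given in electronic energy at ωB97X-D/def2-TZVP//B3LYP-D3(BJ)/def2-SVP in the gas phase, unless something else is named, and a barrier is counted from the reactant at its lowest located minimum.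

The end of the reaction comes first: the two products come with a 14.1 kcal/mol reaction energy in electronic energy between the separate, relaxed molecules of the two sides at ωB97X-D/def2-TZVP//B3LYP-D3(BJ)/def2-SVP in the gas phase.

For the climb itself, the calculation gives a 33.3 kcal/mol barrier in electronic energy above the reactant at its lowest located minimum at ωB97X-D/def2-TZVP//B3LYP-D3(BJ)/def2-SVP in the gas phase.

The blind forecast of 32.0 kcal/mol for the barrier in electronic energy above the reactant at its lowest located minimum at ωB97X-D/def2-TZVP//B3LYP-D3(BJ)/def2-SVP in the gas phase was 1.3 kcal/mol too low, which counts as a hit.

Next, the top of the climb as a structure, and the route up to it. The path runs in one stage.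

Begin with the bond at the substituted carbon, where the optimised structures have C4-S7 at 1.86 Å at the reactant end of the path and C4-S7 at 2.24 Å at the transition state.

The forecast of 2.55 Å for C4-S7 was 0.31 Å too long.

On the methylene side of the ring, the calculation has C9-S7 at 1.84 Å at the reactant end of the path and C9-S7 at 2.41 Å at the transition state.

The forecast of 2.35 Å for C9-S7 was 0.06 Å too short, which counts as a hit.

Set side by side, C9-S7 at the transition state, 2.41 Å, is longer than C4-S7, 2.24 Å.

Distances are one view of the saddle point, and the electrons give another. Bond orders are Wiberg bond orders in the IAO basis and charges are IAO charges, at B3LYP-D3(BJ)/def2-SVP.

The two breaking bonds carry a bond order of 0.37 for C4-S7 at the transition state and a bond order of 0.30 for C9-S7. Along the carbon chain, the computed structure has a bond order of 1.34 for C4-C6, a bond order of 1.42 for C2-C9 and a bond order of 1.49 for C6-C2.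

The sulfur atom carries a charge of 1.90 e on S7 at the reactant end of the path and then a charge of 1.51 e on S7 at the transition state. The substituted carbon has a charge of -0.28 e on C4 at the reactant end of the path and then a charge of -0.18 e on C4 at the transition state. The methylene end has a charge of -0.44 e on C9 at the reactant end of the path and then a charge of -0.30 e on C9 at the transition state.

Measured against the whole change in each bond, C4-S7 stands at 49% of its change in bond order, and C9-S7 stands at 63% of its change in bond order. The blind forecast that C4-S7 would be the longer and further broken of the two does not hold. On average the two breaking bonds stand at 56% of their change in bond order.

As for the place of the saddle point along the path, the blind forecast that the transition state would be central holds: the saddle point is central.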